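`C[N:7]=[N+:9]=[N-:1].C[C:5]#[C:3]c1ccc(F)cc1`

Two bonds have to be made: N7-C3 and N1-C5. I find no bond that breaks outright. N7-N9, N9-N1 and C3-C5 stay in place, but each of them is drawn as a multiple bond on the left, and I keep them in mind. I write the step out in full: `C[N:7]=[N+:9]=[N-:1].C[C:5]#[C:3]c1ccc(F)cc1>>C[n:7]1[n:9][n:1][c:5](C)[c:3]1-c1ccc(F)cc1`

The step drawn here, read from left to right, is a 1,3-dipolar cycloaddition of an azide to an alkyne.

Now I read the partners atom by atom. The azide is a chain of three nitrogens. N7 carries the methyl group. N9 sits in the middle and bears the formal plus charge. N1 is the terminal atom and bears the formal minus charge. The alkyne has two carbons joined by a triple bond. C5 carries a methyl group. C3 carries the fluorophenyl ring, with the fluorine opposite the point of attachment.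

So the two ends of the azide chain go to the two alkyne carbons. N7 goes to C3, and N1 goes to C5. The product holds a ring of five atoms: N7, N9, N1, C5, C3. In that ring N7 with its methyl group stands next to C3 with its fluorophenyl ring. The methyl group on C5 stands next to N1.

That is all the drawing tells me. For the rest I need a calculation, and I fix its terms. The level is B3LYP-D3(BJ)/def2-SVP in the gas phase, the energies are given in electronic energy and a barrier is counted from the complex of the two partners, unless something else is named. Charges are IAO charges and bond orders are Wiberg bond orders in the IAO basis.

On the climb I watch N7-C3 and N1-C5. 25% of the way along the stretch of the path in which the bonds change, the electronic energy at B3LYP-D3(BJ)/def2-SVP in the gas phase lies 21.9 kcal/mol above the complex of the two partners; N7-C3 measures 2.27 Å (bond order 0.21), N1-C5 measures 2.19 Å (0.26).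

Where does the transition state lie? 29% of the stretch of the path in which the bonds change lies before the transition state.

How high does it stand? The calculation gives a barrier of 22.0 kcal/mol above the complex of the two partners, in electronic energy at B3LYP-D3(BJ)/def2-SVP in the gas phase, and beside it stands a barrier of 25.7 kcal/mol above the complex of the two partners, in electronic energy at ωB97M-V/def2-TZVP//B3LYP-D3(BJ)/def2-SVP in the gas phase.

How far have the bond changes come at that point? Judged by how far the bond changes have come at the transition state, 22% on average (under 40% early, over 60% late), the transition state is early; the per cent of the stretch says where it lies on the way, which is another measure. For the profile as a whole, the path has a single stage.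

What do N7-C3 and N1-C5 look like on the way down? 97% of the way along the stretch of the path in which the bonds change, the electronic energy at B3LYP-D3(BJ)/def2-SVP in the gas phase lies 45.3 kcal/mol below the complex of the two partners; N7-C3 measures 1.49 Å (bond order 1.12), N1-C5 measures 1.39 Å (1.27).

From the point at 97% of that stretch the energy has 19.5 kcal/mol yet to fall to the minimum at the product end of the path. The calculation assigns the step a -64.8 kcal/mol reaction energy between the minima at the two ends of the path, in electronic energy at B3LYP-D3(BJ)/def2-SVP in the gas phase.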